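The forecaster could see the two drawn molecules, the product, and the list of bonds that change; no energy, no length and no bond order of the calculation was before it. As drawn, partner A is `C[CH:5]=[O:4]`, which bears O4 and C5, and partner B is `C=[CH:7][NH:2]N`, which bears N2 and C7. The product is `C=[CH:7][O:4][CH:5](C)[NH:2]N`. C5-N2 forms, O4-C7 forms, and N2-C7 breaks. The reacting atoms C5, O4, C7 and N2 make a ring of four atoms at the transition state.

How high would the barrier be? The forecaster reasoned that orbital overlap in such a four-membered array should be poor. It thought that C7 would have to pass through a bridged situation between N2 and O4 while C5 would have to pyramidalise. The forecaster judged that the amino group on N2 and the methyl group on C5 would do little to help, so it expected a costly step.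

How long would the partial bonds be? The forecaster pictured a symmetric exchange in which breaking and making should progress together. It therefore expected N2-C7 to be stretched a good deal and O4-C7 to stand at the same distance.

Where on the path would the saddle point lie? The forecaster assumed that the exchange would be close to thermoneutral in character and that both partial bonds would be of like extent, so it expected a transition state in the middle of the path.

Now the calculation, beginning with geometry. N2-C7 starts with an N2-C7 distance of 1.39 Å at the reactant end of the path, and the optimised saddle point has an N2-C7 distance of 1.63 Å at the transition state. On this breaking bond, the forecast of 1.95 Å for N2-C7 is 0.32 Å longer than the calculated value.

The new bond to oxygen comes next. The same structure shows an O4-C7 distance of 1.73 Å, and the path ends with an O4-C7 distance of 1.36 Å at the product end of the path. The blind forecast of 1.95 Å for O4-C7 at the transition state is 0.22 Å longer than the calculated value.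

What does the climb cost? A word on conventions: what follows is electronic energy at M06-2X/def2-TZVP on geometries from B3LYP-D3(BJ)/def2-SVP in the gas phase wherever nothing else is named, with each barrier counted from the separated molecules. The calculation finds a barrier in electronic energy above the separated molecules at M06-2X/def2-TZVP//B3LYP-D3(BJ)/def2-SVP in the gas phase that comes to 47.3 kcal/mol. As to that height, the blind forecast of 48.0 kcal/mol for the barrier in electronic energy above the separated molecules at M06-2X/def2-TZVP//B3LYP-D3(BJ)/def2-SVP in the gas phase lies 0.7 kcal/mol over the calculated value and counts as a hit.

How far have the bonds come at the top? For the quantities used here, the charges are IAO charges and the bond orders are of Wiberg's kind, in the IAO basis, at B3LYP-D3(BJ)/def2-SVP. In the computed bond orders, C5-N2 has covered 84% of the way to its product bond order at the transition state, while O4-C7 has covered 50% of the way to its product bond order. For the bond that breaks, N2-C7 has covered 38% of the way to its product bond order. Over all of them, the three forming and breaking bonds have made 57% of their change in bond order on average. Concerning the position of the saddle point, the blind forecast that the transition state would be central holds: this is a central transition state.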